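Two neighbouring carbonyl groups stand in the five-membered ring of the reactant `C[C:1]1=[C:6](C(F)F)[C:5](=[O:7])[C:9](=[O:4])[N:10]1C`: C5 bears the oxygen O7, C9 bears the oxygen O4, and C5 and C9 are bonded to each other. C9 is also bonded to the ring nitrogen N10, which carries a methyl group. The other ring neighbour of N10 is C1, which carries a second methyl group. C1 is joined by the ring's double bond to C6, and C6 carries the difluoromethyl group and is bonded to C5, which closes the ring. With labels on the reacting atoms, the step as drawn is `C[C:1]1=[C:6](C(F)F)[C:5](=[O:7])[C:9](=[O:4])[N:10]1C>>C/[C:1]([C:6](C(F)F)=[C:5]=[O:7])=[N:10]\C.[C-:9]#[O+:4]`. As drawn, from left to right, this step is a loss of carbon monoxide from a pyrrole-2,3-dione to an imidoylketene.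

Two bonds break, N10-C9 and C9-C5, and both belong to the same ring atom. C9 is therefore lost from the ring with O4 as its sole partner, and the ring opens between N10 and C5. No bond forms between atoms that were unbonded in the reactant; each remaining change in the drawn structures is a change of bond order. In the small product `[C-:9]#[O+:4]`, C9-O4 rises to a triple bond, drawn with a formal negative charge on C9 and a formal positive charge on O4. The open-chain product is `C/[N:10]=[C:1](\C)[C:6](=[C:5]=[O:7])C(F)F`. Here N10-C1 rises to a double bond, which gives an imine unit, and C5-C6 rises to a double bond, while C6-C1 drops to a single bond. C5 now stands doubly bonded to both C6 and O7, the ketene unit of the product. The methyl groups on C1 and N10 and the difluoromethyl group on C6 remain on those atoms.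

Counted from the reactant at its lowest located minimum; in this class one molecule passes through the saddle point; all at B3LYP-D3(BJ)/def2-SVP, geometries and harmonic frequencies too, as an ideal gas at 298.15 K and 1 atm. Added here are the changes in zero-point energy and thermal enthalpy and the entropy term, which is minus the temperature times the change in entropy. In electronic energy 49.3 kcal/mol, in free energy 44.9 kcal/mol: this reaction's correction comes to -4.4 kcal/mol. One molecule keeps its translation and nearly all its rotation: the entropy term alone comes to -1.8 kcal/mol. 176 reactions counted for the class: a median correction of -4.8 kcal/mol, four in five between -5.5 kcal/mol and -4.2 kcal/mol; here it lies inside that range. What to try on a further reaction of the class: take off 4.8 kcal/mol, allow a margin of 0.7 kcal/mol; at least four cases in five stayed inside that. 49.3 kcal/mol less 4.8 kcal/mol leaves 44.5 kcal/mol; computed: 44.9 kcal/mol; the gap, 0.4 kcal/mol, lies inside the margin.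

How often such an estimate holds was counted on some computed cases of the class; for further cases it may hold less often.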